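How high is the barrier for this step? We put it on the board: `[Pd+:4]<-1(<-[P:2](c2ccccc2[P:6]1(C)C)(C)C)[CH2:3][CH2:5]c1cccc2c1n(nc2-c1ccc(cc1)O)C1CCCCC1>>[PdH+:4]<-1<-2(<-[CH:5](c3cccc4c(nn(c43)C3CCCCC3)-c3ccc(cc3)O)=[CH2:3]2)<-[P:6](C)(c2c([P:2]1(C)C)cccc2)C`. The step is the loss of a beta hydrogen from a cationic palladium alkyl to the metal. We read the metal first: P2, P6 and C3 are bonded to Pd4, and each phosphorus carries methyl groups. The ligands on Pd4 at the start include bis(dimethylphosphino)benzene. On the chain, C5 carries H5 and a fused bicyclic aromatic ring, which bears a cyclohexyl group on nitrogen and a hydroxyphenyl group at its far edge. As drawn, Pd4-H5 forms, and C5-H5 breaks; C5 joins Pd4 as part of the bound alkene. The drawing omits it, but at the start H5 and C5 are already held by Pd4, an agostic contact. The complex is a cation with one charge, treated without a counterion. The origin of coordinates and energies is OrbMol v2 (a neural network potential).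

The forecaster had the kind of step, the drawing and a short note on the start, and no number. It reasoned that the start was already a strong agostic cation, with C5-H5 leaning into the open site on Pd4, so that most of the approach was paid for and only a short slide of H5 onto the metal remained. It took the rigid, electron-rich chelate to keep the metal's plane intact and to feed electron density into the breaking bond, while the positive charge kept the metal hungry for that hydrogen, and it judged that both pushed the saddle point low. It counted the end as costly, with a strong hydride donor opposite a phosphorus and an alkene held only modestly by a cation; the aryl group on C5 helped the forming double bond but added bulk at the metal, and the remote hydroxyphenyl group did almost nothing. It therefore looked for a mildly uphill step, with the saddle point only slightly above the end. A late, product-like saddle point, it reasoned, had Pd4-H5 almost a full hydride bond and C5-H5 well broken on a near-flat surface.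

Now we turn to the calculation. OrbMol v2 imitates ωB97M-V/def2-TZVPD, and a small network taught at this level on similar steps corrected the electronic energies. We take the energies first. Barriers start from the starting minimum, in gas-phase electronic energy, except where stated. We find a saddle point 5.5 kcal/mol above the start in electronic energy. The barrier is that of one initial conformer. For the barrier in electronic energy the forecast was 5.0 kcal/mol, 0.5 kcal/mol too low. We also write down 4.9 kcal/mol as the free energy of activation at 298 K and one atmosphere (low modes treated after Grimme). Thermal terms were taken from the potential without the correction. The second minimum sits 2.8 kcal/mol above the first in electronic energy. The guess for end minus start in electronic energy, 3.0 kcal/mol, came out 0.2 kcal/mol too high. In free energy at 298 K the end lies at 2.7 kcal/mol against the start. One barrier of the step, forward or back, is near the error of the method. Electronic energies contain no zero-point energy, and a hydrogen moves in this step.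

Next we trace the moving hydrogen. At the start C5-H5 is 1.18 Å, at the saddle point 1.73 Å. The guess of 1.55 Å for C5-H5 at the saddle point ended up 0.18 Å too short. Pd4-H5 passes from 1.60 Å in the transition structure to 1.58 Å at the end. The guess for Pd4-H5 at the transition state, 1.61 Å, came out 0.01 Å too long. Then we walk around the metal and along the chain. At the start Pd4-C5 is 2.38 Å, at the saddle point 2.33 Å. Pd4-C3 comes to 2.15 Å at the transition state, against 2.03 Å at the start and 2.29 Å at the end. C3-C5 runs from 1.50 Å at the start to 1.41 Å in the transition state and to 1.37 Å at the end. Pd4-P6 runs from 2.35 Å at the start to 2.28 Å in the transition structure and to 2.23 Å at the end. Pd4-P2 moves from 2.23 Å through 2.31 Å at the saddle point to 2.34 Å. The angle C3-Pd4-P2 runs from 95° at the start to 96° at the transition state and to 88° at the end. At the start C3 stands across Pd4 from P6, at the end the former H5 from P2; forms with the ligands rearranged were not examined. Only this one step of the cycle was computed.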